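The bonds to be made in `[CH:1]#[N+:7][CH2-:2].C1CC1[N:8]=[CH2:5]>>C1CC1[N:8]1[CH2:2][N:7]=[CH:1][CH2:5]1` are C1-C5 and C2-N8, and C5-N8 drops to a single bond while C1-N7 drops from a triple to a double bond. Every atom pair bonded on the left stays bonded on the right. Take nothing from the drawing beyond what it shows.

On the left, `[CH:1]#[N+:7][CH2-:2]` has three heavy atoms in a row: C1 carries one hydrogen and is joined to N7, N7 carries the formal positive charge, and C2, a methylene end, carries the formal negative charge. Its partner `[CH2:5]=[N:8]C1CC1` has a double bond between N8 and C5; C5 is a methylene end, and N8 bears a three-membered carbon ring. That three-membered ring stands on both sides of the drawing. As drawn, from left to right, this step is a 1,3-dipolar cycloaddition of a nitrile ylide to an imine.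

The drawing pairs the ends: C1 goes to C5, and C2 goes to N8. C5 and N8 are the two atoms of the double bond, so each end of `C#[N+][CH2-]` has one atom to meet. On the right, `C1=NCN(C2CC2)C1` holds a five-membered ring beside the three-membered one, and both formal charges are gone.

A drawing carries no energy and no distance, and a careful reader grants it neither. Both have to come from the calculation, and their terms must be fixed. What follows is electronic energy at B3LYP-D3(BJ)/def2-SVP in the gas phase wherever nothing else is named, with each barrier counted from the complex of the two partners. The bond orders are of Wiberg's kind, in the IAO basis.

Take C1 and C5, then C2 and N8: how far apart are they on the climb, and what does the climb cost there? At 24% of the stretch of the path in which the bonds change the electronic energy at B3LYP-D3(BJ)/def2-SVP in the gas phase is 7.1 kcal/mol above the complex of the two partners, with C1-C5 at 2.47 Å (bond order 0.17), C2-N8 at 2.48 Å (0.12). Where on this path does the transition state lie? The transition state comes at 39% of the stretch of the path in which the bonds change. How high is the barrier? The calculation finds a barrier in electronic energy above the complex of the two partners at B3LYP-D3(BJ)/def2-SVP in the gas phase that comes to 8.9 kcal/mol. Beside it stands a barrier in electronic energy above the complex of the two partners at ωB97M-V/def2-TZVP//B3LYP-D3(BJ)/def2-SVP in the gas phase that comes to 9.4 kcal/mol. Is that transition state early or late, judged by the bond orders of C1-C5 and C2-N8? The two forming bonds have made 27% of their change in bond order at the transition state, on average: by that measure (under 40% early, over 60% late) it is early; where it lies on the way, in per cent of the stretch, is another measure. The path has a single stage.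

What has become of C1-C5 and C2-N8 on the other side of the saddle point? At 73% of the stretch of the path in which the bonds change the electronic energy at B3LYP-D3(BJ)/def2-SVP in the gas phase is 13.0 kcal/mol below the complex of the two partners, with C1-C5 at 1.85 Å (bond order 0.80), C2-N8 at 1.97 Å (0.71). The point at 73% of that stretch is not the path's end: its energy stands 42.9 kcal/mol above the minimum at the product end of the path. The full step has a reaction energy in electronic energy between the minima at the two ends of the path at B3LYP-D3(BJ)/def2-SVP in the gas phase that comes to -55.9 kcal/mol. On the same geometries the more reliable ωB97M-V/def2-TZVP gives this step a reaction energy of -62.9 kcal/mol.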